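Which atoms and bonds change in the step `O[CH:6]=[O:9].CC[CH:3]([NH2:2])[CH2:7]N>>[H]/[N:2]=[CH:3]/CC.N[CH2:7][CH:6](O)[OH:9]`, and what barrier does it carry? Formic acid carries a hydroxyl group and a hydrogen on its carbonyl carbon C6, whose double bond runs to O9. The diamine has an amino group, N2, on C3, which also bears an ethyl group and a hydrogen, and the neighbouring methylene carbon C7 carries the other amino group. In this step a carbon-carbon bond forms, a hydrogen-oxygen bond forms, a carbon-carbon bond breaks, a hydrogen-nitrogen bond breaks, a carbon-nitrogen single bond becomes a double bond and a carbon-oxygen double bond becomes a single bond; the steps of its class, steps that start from two molecules, taken from a public data set and computed anew, all share this pattern of bonds between the same elements. Of a structure only the changing bonds, and which of them have an atom in common, decide on membership; 10 non-hydrogen atoms is the largest member's size. H2 is one of the two hydrogens on N2: the N2-H2 bond breaks and the O9-H2 bond forms. C7, with its amino group and two hydrogens, is parted from C3 as C3-C7 breaks, and C6-C7 forms in the same step. C3-N2 rises to a double bond, and C6-O9 drops to a single bond. At the saddle point the reacting atoms C6, C7, C3, N2, H2 and O9 form a ring of six atoms. The products are an imine, whose N2 now bears one hydrogen, and a geminal diol, whose C6 now bears two hydroxyl groups, a hydrogen and C7. Barriers from the separated molecules, in electronic energy, in the gas phase, on geometries optimised at B3LYP-D3(BJ)/def2-SVP. +2.4 kcal/mol: by so much this step's barrier moves from M06-2X/def2-TZVP, 73.3 kcal/mol, to ωB97M-V/def2-TZVP, 75.7 kcal/mol. Its class, 98 steps computed alike, has a median of +1.6 kcal/mol for that change, with eight of ten from +0.6 kcal/mol to +2.7 kcal/mol: this step lies inside that span. With the median of the class added, the barrier at M06-2X/def2-TZVP met the one at ωB97M-V/def2-TZVP within 1.1 kcal/mol in eight of ten or more of the counted steps; the same sum and allowance serve for a next step computed alike. If nothing is added, this step's barrier at M06-2X/def2-TZVP is 2.4 kcal/mol off the one at ωB97M-V/def2-TZVP; once the median is added the distance is 0.8 kcal/mol (the sum: 74.9 kcal/mol): within the allowance. The 98 steps counted include this step.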